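Which groups sit on the reacting atoms of `C[C@:6]1(C(F)(F)C(F)(F)F)[CH:5]=[CH:1][CH2:8]1>>C/[C:6](C(F)(F)C(F)(F)F)=[CH:5]/[CH:1]=[CH2:8]`? C6 has four carbon neighbours: the methyl group, the pentafluoroethyl group, C5 and C8. It bears no hydrogen. C5 and C1 each carry one hydrogen, and C8 is a methylene carbon with two. The five fluorines all stand on the side chain, two on the carbon bonded to C6 and three on the terminal carbon. No ring atom bears a fluorine.

What kind of ring is this? The reactant is a four-membered carbon ring with one double bond. That double bond joins C5 and C1, and the single bonds C6-C5, C1-C8 and C6-C8 complete the ring.

What does the drawn product have in its place? The product `[CH2:8]=[CH:1]/[CH:5]=[C:6](/C)C(F)(F)C(F)(F)F` is an open chain and a diene, with the same atoms as the reactant. Its four former ring carbons run C6, C5, C1, C8, the same order as around the ring. Counted over these four carbons, the reactant has one ring and one double bond, and the product has no ring and two double bonds.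

Which bonds must change to get there? C6-C8 breaks and the ring opens. C5-C1 drops to a single bond. C6-C5 rises to a double bond, and C1-C8 rises to a double bond. The methyl and pentafluoroethyl groups stay on C6, and C8 ends as the methylene end of the diene. The bonds to hydrogen and to fluorine stay as drawn.

How high is the barrier to this opening of the ring?

No structure was relaxed in a solvent: each number there rests on single points at the gas-phase geometries and is set against the gas phase; energies are electronic, at B3LYP-D3(BJ)/def2-SVP, the barrier counted from the minimum at the reactant end of the path; 0.5 kcal/mol or less counts as about the same. The calculation gives the ring opening a barrier of 35.7 kcal/mol in the gas phase. The reactant end of that path is the ring as drawn, with C6-C8 intact.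

The conductor-like model lowers the barrier by 0.4 kcal/mol in acetonitrile and lowers it by 0.2 kcal/mol in toluene: both count as about the same as in the gas phase. The product end of the path is the open chain, with C6 and C8 at the two ends of the diene.

SMD leaves the barrier unchanged to the tenth of a kcal/mol in acetonitrile and raises it by 0.2 kcal/mol in toluene: both count as about the same as in the gas phase. Which of the two continuum models is used, the conductor-like one or SMD, moves the barrier by no more than 0.5 kcal/mol for either solvent.

By charge is meant the IAO charge. The labelled atoms are the four ring carbons as drawn, C6, C5, C1 and C8: C6-C8 breaks, C5-C1 drops to a single bond, and C6-C5 and C1-C8 each rise to a double bond. Signs aside, the labelled atoms bear about as much charge at the transition state as at the reactant end of the path. In every 100 steps computed alike whose labelled atoms bear about as much charge, signs aside, at the transition state, acetonitrile in the conductor-like model lowers the barrier in 51, raises it in 16 and leaves it about the same in 33: this step belongs to the 33 with about the same barrier; in SMD acetonitrile leaves this step's barrier about the same.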